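Let us start with what is on the board. The diene `[CH2:7]=[CH:5][C:3](=[CH2:1])Cl` carries a chlorine on C3, and its two ends, C1 and C7, are methylene ends. In the 2-furyl member the dienophile is `O=C/[CH:6]=[CH:9]/c1ccco1`: an aldehyde group sits on C6, and the 2-furyl group sits on C9. In the trifluoromethyl member the dienophile is `O=C/[CH:6]=[CH:9]/C(F)(F)F`: the aldehyde group stays on C6, and a trifluoromethyl group now sits on C9. That is the one change we have made, and the diene is the same in both. So the varied group is directly on a reacting atom: C9 gains a bond, and the aldehyde group sits on its neighbour C6. We draw the arrows. C7-C9 forms and C1-C6 forms, so a ring of six carbons closes. C5-C3 rises to a double bond, while C7-C5, C3-C1 and C9-C6 each drop to a single bond.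

Before any energy appears, we hear out a forecaster. The forecaster reasoned that the trifluoromethyl group would pull electron density out of the alkene. It reasoned that this pull would reinforce the polarization set up by the aldehyde (probably a mistake, as the two groups pull against each other from opposite ends of the alkene) and would make C9 more receptive to attack by C7. The forecaster thought that the 2-furyl group would do the opposite and would push density toward C9. The forecaster argued that the conjugation of the furan ring with the enal would be disrupted as C9 pyramidalizes. The forecaster concluded that the trifluoromethyl member would have the lower barrier by a clear margin.

The level is ωB97M-V/def2-TZVP//B3LYP-D3(BJ)/def2-SVP in the gas phase and the energies are given in electronic energy, unless something else is named; a barrier is counted from the separated molecules. The blind forecast that the trifluoromethyl member would have the lower barrier holds: the barrier in electronic energy above the separated molecules at ωB97M-V/def2-TZVP//B3LYP-D3(BJ)/def2-SVP in the gas phase for the trifluoromethyl member, 14.7 kcal/mol, is lower than that for the 2-furyl member, 19.1 kcal/mol. As for the size of the gap, the blind forecast of 3.0 kcal/mol for the gap by which the trifluoromethyl member would lie below the other, both barriers taken in electronic energy above the separated molecules at ωB97M-V/def2-TZVP//B3LYP-D3(BJ)/def2-SVP in the gas phase, came out 1.4 kcal/mol too small, which counts as a hit. We write the difference up beside the drawings: the barrier in electronic energy above the separated molecules at ωB97M-V/def2-TZVP//B3LYP-D3(BJ)/def2-SVP in the gas phase of the 2-furyl member lies 4.4 kcal/mol above that of the trifluoromethyl member.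

Now we stand at the two transition states. The group stands on C9. The next place to look is C9 itself. Charges are IAO charges and bond orders are Wiberg bond orders in the IAO basis, at B3LYP-D3(BJ)/def2-SVP. At that carbon, the charge on C9 at the transition state of the 2-furyl member, -0.12 e, is more positive than that at the transition state of the trifluoromethyl member, -0.16 e. Moving outward to the other reacting carbons and the two forming bonds, the two members are about the same in the mean share of their change in bond order that the two forming bonds have made, the charge on C7, the charge on C1 and the charge on C6, all at the transition state. We note the place of the saddle point on the path: the transition state is early in both members.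

Next we ask how evenly C7-C9 and C1-C6 come along. The synchronicity at the transition state of the 2-furyl member, 0.96, is larger than that at the transition state of the trifluoromethyl member, 0.79.

Where does the step end? Each drawn product is a ring of six carbons that carries the chlorine on C3, the aldehyde group on C6 and the varied group on C9. For the overall step, the reaction energy in electronic energy between the separate, relaxed molecules of the two sides at ωB97M-V/def2-TZVP//B3LYP-D3(BJ)/def2-SVP in the gas phase for the trifluoromethyl member, -50.6 kcal/mol, is lower than that for the 2-furyl member, -42.3 kcal/mol.

One question remains: how far does the effect on the barrier hang on the level of theory? The barrier in electronic energy above the separated molecules at B3LYP-D3(BJ)/def2-SVP in the gas phase for the trifluoromethyl member, 7.3 kcal/mol, is lower than that for the 2-furyl member, 13.3 kcal/mol.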